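The forecaster could see the two reactants, `C=[C:2](C)[NH2:6]` and `[H]/N=[C:5](\C)[N:7](C)C`, and the two products, `C=[C:2](C)[N:7](C)C` and `[H]/N=[C:5](\C)[NH2:6]`. It was also told which bonds change. It could not see any geometry of the saddle point, nor any energy. Read off the drawings, the swap is plain. The amino nitrogen N6 sits on the alkene carbon C2 in the reactant and on the imine carbon C5 in the product. The dimethylamino nitrogen N7 goes the opposite direction. So N7-C2 forms and C5-N6 forms, while C2-N6 breaks and N7-C5 breaks. The four reacting atoms make a ring of four at the transition state.

The forecaster reasoned that both carbons are trigonal and conjugated with their nitrogen groups. It expected both to have to pyramidalise and give up that conjugation in order to take on an extra contact. The forecaster argued that no proton transfer and no catalyst would help either amine group to leave. It thought that attack of N6 on C5 would be the comparatively easy part, because C5 was judged electrophilic. It expected the enamine carbon C2 to resist the approach of N7 strongly. From all this the forecaster concluded that the barrier should be very high.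

On the look of the transition state, the forecaster reasoned that one enamine and one amidine stand on each side. It therefore expected no strong bias in energy toward either side, and it guessed a central transition state.

For the two bonds at N6, the forecaster pictured the addition of N6 to C5 as well advanced, with C5 expected to be almost tetrahedral. The C5-N6 distance should then be close to that of a single bond. The forecaster thought that N6 would act as an ammonium-like bridge, so that its bond to C2 should be appreciably stretched. It also reasoned that this bond would be hard to break without N7 arriving to compensate, so the stretch was expected to stay limited.

The saddle point and the energies are the RGD1 data set's: electronic energies at B3LYP-D3/TZVP in the gas phase, each side as the set optimised it, each molecule on its own. The set assigned the saddle point to this reaction with a trained classifier and reports no path followed from it at a DFT level. Bond orders (Wiberg, IAO basis) and IAO charges are ours, at B3LYP-D3(BJ)/def2-SVP on the set's geometries.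

I look at the new bond to the amidine carbon to begin with, and the optimised saddle point has C5-N6 measuring 1.50 Å at the transition state. On that distance: the forecast of 1.55 Å for C5-N6 came out 0.05 Å too long, which counts as a hit. Its neighbour in the ring is the old bond of the amino group, and here the structure shows C2-N6 measuring 1.57 Å. The forecast of 1.75 Å for C2-N6 came out 0.18 Å too long. The two bonds at the dimethylamino nitrogen complete the ring, with N7-C2 measuring 1.86 Å and N7-C5 measuring 2.14 Å.

The bond orders tell how much of each change is in place in this one picture. At the amidine carbon, C5-N6 has made 74% of its change in bond order, and N7-C5 has made 78% of its change in bond order. At the alkene carbon, N7-C2 has made 47% of its change in bond order, and C2-N6 has made 31% of its change in bond order. Over the whole ring, the four forming and breaking bonds have made 58% of their change in bond order on average. Where that puts the saddle point between the two sides: the blind forecast that the transition state would be central holds: this is a central transition state.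

Now the energies. The two sides are set apart by a reaction energy of 0.1 kcal/mol. For the way back the calculation finds a 75.1 kcal/mol reverse barrier above the separate products. In the forward direction the exchange faces a barrier above the separate reactants that comes to 75.3 kcal/mol. As for that height, the blind forecast of 75.0 kcal/mol for the barrier came out 0.3 kcal/mol too low, which counts as a hit.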